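In `C[C:1]1=[CH:5]C[CH:6]=[CH:7]1.N#C[C:8]#[CH:9]>>C[C:1]1=[CH:7][C@@H:6]2C[C@H:5]1[C:8](C#N)=[CH:9]2`, the bonds that have to be made are C5-C8 and C6-C9; four further bonds stay in place and change their order. As drawn, from left to right, this step is a Diels-Alder reaction with an alkyne as the dienophile.

The diene, `C[C:1]1=[CH:5]C[CH:6]=[CH:7]1`, is a cyclopentadiene with a methyl group on C1. Its drawn double bonds are C5-C1 and C7-C6, and the single bond C1-C7 joins them. The fifth ring atom is an unlabelled methylene carbon bonded to both C5 and C6, so the two ends of the diene are tied to each other through one carbon. C5, C6 and C7 each carry one hydrogen. The methyl group therefore sits on an inner atom of the diene, and C5 is the end adjacent to it.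

The alkyne, `[CH:9]#[C:8]C#N`, has its triple bond between C8 and C9. C8 bears the cyano group and C9 bears one hydrogen, so the two alkyne carbons differ, as do the two ends of the diene. The drawn pairing joins C8 to C5 and C9 to C6.

C5-C8 and C6-C9 form. C5-C1 drops to a single bond, C7-C6 drops to a single bond, C1-C7 rises to a double bond, and C8-C9 drops to a double bond. At the saddle point the reacting atoms form a ring of six atoms.

The product, `C[C:1]1=[CH:7][C@H:6]2[CH:9]=[C:8](C#N)[C@@H:5]1C2`, is a bicyclic diene. Its new six-membered ring runs through C5, C1, C7, C6, C9 and C8, and the methylene carbon spans C5 and C6 as a one-carbon bridge. C5 and C6 are now bridgehead carbons, each with one hydrogen, C1 bears the methyl group on its new double bond to C7, and C8 bears the cyano group on its double bond to C9.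

Geometries from B3LYP-D3(BJ)/def2-SVP; on them electronic energies in the gas phase, barriers from the separated molecules. Between B3LYP/def2-SVP and B3LYP-D3(BJ)/def2-SVP this step's barrier moves by -7.5 kcal/mol: from 17.6 kcal/mol to 10.1 kcal/mol. Its class, 78 steps computed alike, has a median of -8.5 kcal/mol for that change, with eight of ten from -9.8 kcal/mol to -7.3 kcal/mol: this step lies inside that span. What to allow for on a next step of this class computed alike: 1.3 kcal/mol around the barrier at B3LYP/def2-SVP with the class's median added, as in eight of ten or more of these steps. On this step itself 17.6 kcal/mol with the median added gives 9.1 kcal/mol, 1.0 kcal/mol from the 10.1 kcal/mol at B3LYP-D3(BJ)/def2-SVP: within that allowance; without the median added the miss is 7.5 kcal/mol; this step is itself among the 78 steps counted.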